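`Clc1ccccc1[C:4]#[N+:1][S-:7].CS[CH:2]=[CH2:3]`

We start at the board with the groups around the reacting atoms. C4 carries an ortho-chlorophenyl ring and is drawn with a triple bond to N1. N1 bears a formal positive charge, and the S7 joined to it bears a formal negative charge. In the other partner, C2 carries a methylthio group and C3 is a bare methylene end. We write the step as `Clc1ccccc1[C:4]#[N+:1][S-:7].CS[CH:2]=[CH2:3]>>CS[C@H:2]1[C:4](c2ccccc2Cl)=[N:1][S:7][CH2:3]1`. The bond C4-C2 forms, S7-C3 forms, and C2-C3 drops to a single bond. C4-N1, drawn triple on the left, is drawn double on the right. The product `CS[C@@H]1CSN=C1c1ccccc1Cl` holds a five-membered ring.

The step drawn here, read from left to right, is a 1,3-dipolar cycloaddition of a nitrile sulfide to an alkene.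

From these structures the forecaster reasoned that two pi bonds are traded for two sigma bonds. That trade should carry the step downhill. The forecaster thought the fragile dipole would deepen the descent. It expected the weak new sulfur-carbon bond and the nitrogen-sulfur linkage to trim it. For the climb the forecaster argued that the methylthio group raises the alkene's highest occupied orbital. A low-lying unoccupied orbital on the dipole should then give a good electronic match. The methylthio group and the ortho-chlorophenyl ring should approach each other at the new bond, at some cost. The forecaster judged that the high reactivity of the dipole would outweigh this cost.

Now the height of the climb. The level is ωB97M-V/def2-TZVP//B3LYP-D3(BJ)/def2-SVP in the gas phase and the energies are given in electronic energy, unless something else is named; a barrier is counted from the separated molecules. The calculation finds a barrier in electronic energy above the separated molecules at ωB97M-V/def2-TZVP//B3LYP-D3(BJ)/def2-SVP in the gas phase that comes to 10.5 kcal/mol. The blind forecast of 13.5 kcal/mol for the barrier in electronic energy above the separated molecules at ωB97M-V/def2-TZVP//B3LYP-D3(BJ)/def2-SVP in the gas phase came out 3.0 kcal/mol too high.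

Let us go through the kinds of energy in turn. Zero-point energy is the vibrational energy that a molecule keeps even in its lowest vibrational state. With that term included, we have a barrier in electronic energy with zero-point energy above the separated molecules at ωB97M-V/def2-TZVP//B3LYP-D3(BJ)/def2-SVP in the gas phase that comes to 11.3 kcal/mol. Enthalpy brings us to a barrier in enthalpy above the separated molecules at ωB97M-V/def2-TZVP//B3LYP-D3(BJ)/def2-SVP in the gas phase that comes to 10.9 kcal/mol. Moving on to free energy, we reach a barrier in free energy (harmonic, 1 atm) above the separated molecules at ωB97M-V/def2-TZVP//B3LYP-D3(BJ)/def2-SVP in the gas phase that comes to 23.7 kcal/mol. Treating the low modes differently gives a barrier in free energy (low modes after Grimme, 1 atm) above the separated molecules at ωB97M-V/def2-TZVP//B3LYP-D3(BJ)/def2-SVP in the gas phase that comes to 24.9 kcal/mol. Changing the standard state gives a barrier in free energy (harmonic, 1 M) above the separated molecules at ωB97M-V/def2-TZVP//B3LYP-D3(BJ)/def2-SVP in the gas phase that comes to 21.8 kcal/mol. With both changes in place, the board shows a barrier in free energy (low modes after Grimme, 1 M) above the separated molecules at ωB97M-V/def2-TZVP//B3LYP-D3(BJ)/def2-SVP in the gas phase that comes to 23.0 kcal/mol.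

The other starting point comes next. From there we write down a barrier in electronic energy above the complex of the two partners at ωB97M-V/def2-TZVP//B3LYP-D3(BJ)/def2-SVP in the gas phase that comes to 18.4 kcal/mol. The same start in free energy gives a barrier in free energy (harmonic, 1 atm) above the complex of the two partners at ωB97M-V/def2-TZVP//B3LYP-D3(BJ)/def2-SVP in the gas phase that comes to 20.0 kcal/mol. How far apart do the two zeros lie? Counted from the complex of the two partners the barrier in electronic energy at B3LYP-D3(BJ)/def2-SVP in the gas phase is 10.2 kcal/mol higher than counted from the separated molecules. Keep basis-set superposition in mind: with a double-zeta basis, partners that sit close use each other's basis functions, so the complex and the saddle point both come out a few kcal/mol too low relative to the separated molecules.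

Where the step leads is our last question. The step has a -32.1 kcal/mol reaction energy in electronic energy between the minima at the two ends of the path at B3LYP-D3(BJ)/def2-SVP in the gas phase. It also has a -41.6 kcal/mol reaction energy in electronic energy between the minima at the two ends of the path at ωB97M-V/def2-TZVP//B3LYP-D3(BJ)/def2-SVP in the gas phase. The two sides show a -49.4 kcal/mol reaction energy in electronic energy between the separate, relaxed molecules of the two sides at ωB97M-V/def2-TZVP//B3LYP-D3(BJ)/def2-SVP in the gas phase. The blind forecast of -40.0 kcal/mol for the reaction energy in electronic energy between the separate, relaxed molecules of the two sides at ωB97M-V/def2-TZVP//B3LYP-D3(BJ)/def2-SVP in the gas phase came out 9.4 kcal/mol too high.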